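`CC(=O)[N-:9]/[N+:5](C)=[N:7]/C.C/[CH:8]=[CH:4]/CC#N>>CC(=O)[N:9]1[N:5](C)[N:7](C)[C@@H:8](C)[C@@H:4]1CC#N`

`CC(=O)[N-:9]/[N+:5](C)=[N:7]/C.C/[CH:8]=[CH:4]/C>>CC(=O)[N:9]1[N:5](C)[N:7](C)[C@@H:8](C)[C@@H:4]1C`

Taken from left to right as drawn, each of the two reactions is a 1,3-dipolar cycloaddition of an azimine to an alkene.

Single change between the two: the group on C4 is cyanomethyl in the cyanomethyl member and methyl in the methyl member. Left-hand side of both reactions: an azimine, three nitrogens in a chain with N5 in the middle, plus an alkene. N9 carries the acetyl group and the formal minus charge, N5 carries a methyl group and the formal plus charge, and N7 carries a methyl group and is double-bonded to N5. The alkene has C8 double-bonded to C4, with a methyl group on C8. Right-hand side of both: one molecule, a five-membered ring of N9, N5, N7, C8 and C4, with no formal charges left. New on the right are N7-C8 and N9-C4. N7-N5 drops to a single bond, and C8-C4 drops to a single bond. The changed group sits directly on C4 on both sides, so it is on an atom whose bonds change. On the right, that atom is the ring carbon bonded to N9. In the cyanomethyl member, a methylene joins the cyano group to C4.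

Reaction energies are ranked with their signs, the more negative being the lower, and not ranked at 1.0 kcal/mol or less apart; gas phase and electronic energy are common to the four reaction energies; the same structures, those optimised at B3LYP-D3(BJ)/def2-SVP, are used at both levels; one definition serves both members: right-hand side less left-hand side, taken between the separate, relaxed molecules of the two sides.

At B3LYP/def2-SVP, -36.7 kcal/mol is computed as the reaction energy of the cyanomethyl member, -35.6 kcal/mol as that of the methyl member; the difference comes to 1.1 kcal/mol, and the lower value belongs to the cyanomethyl member.

The cyanomethyl member has a reaction energy of -48.5 kcal/mol at B3LYP-D3(BJ)/def2-SVP, the methyl member one of -45.5 kcal/mol, so that the cyanomethyl member lies 3.0 kcal/mol lower.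

Run the methyl member's reaction forwards and the cyanomethyl member's backwards, on paper: the energy of that exchange is the methyl member's reaction energy less the cyanomethyl member's.

The shifts from B3LYP/def2-SVP to B3LYP-D3(BJ)/def2-SVP are -11.8 kcal/mol (the cyanomethyl member) and -9.9 kcal/mol (the methyl member); the difference reads +1.1 kcal/mol at B3LYP/def2-SVP and +3.0 kcal/mol at B3LYP-D3(BJ)/def2-SVP and so changes by 1.9 kcal/mol.

Within the class (300 counted pairs from 222 reactions), signs aside, the median is 9.4 kcal/mol for a reaction energy's shift and 0.5 kcal/mol for a difference's change, and 1.1 kcal/mol bounds the change in eight pairs out of ten; 228 pairs can be ranked at B3LYP/def2-SVP, and at B3LYP-D3(BJ)/def2-SVP the ranking is unchanged in 213, reversed in none and lost, as too close, in 15; the pairs counted for the class include this pair.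

If a pair is a new one of this class, the difference at B3LYP/def2-SVP serves as the estimate at B3LYP-D3(BJ)/def2-SVP, to within 1.1 kcal/mol eight times out of ten; the lower member stays the lower in 213 of 228 pairs that can be ranked; single reaction energies are shifted at least twice as much, 9.4 kcal/mol against 0.5 kcal/mol in the median; the counts compare one setting with the other and give no verdict on either level.

Held against that rule, this pair's difference changes by 1.9 kcal/mol, outside the rule's 1.1 kcal/mol; the ranking is the same both times: the cyanomethyl member lies lower at B3LYP/def2-SVP and at B3LYP-D3(BJ)/def2-SVP.

How often such an estimate holds was counted on some computed cases of the class; for further cases it may hold less often.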